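The forecaster thought of a cycloreversion on seeing the structures: the bicyclic skeleton would give up one of its nitrogen bridges as dinitrogen in a single concerted event. The reactant `C[C@:6]12[N:8]=[N:5][C@H:3]([N:2]=[N:7]1)[C@H](C(F)(F)F)[C@H]2C=O` has C6 and C3 as bridgeheads, and three bridges join them: N7 and N2, N8 and N5, and a pair of carbons that bears the aldehyde and the trifluoromethyl group. The aldehyde stands on the carbon next to C6, and the trifluoromethyl group stands on the carbon next to C3. C6 carries a methyl group and C3 a hydrogen. Two bonds break, C6-N8 and N5-C3, and N8-N5 rises to a triple bond in the departing dinitrogen. In the ring that stays, C6-N7 and C3-N2 rise to double bonds, and N2-N7 drops to a single bond.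

The forecaster reasoned that this expulsion should be strongly exergonic, because the triple bond of dinitrogen and the new conjugation should outweigh the two sigma bonds lost. It reasoned that the release of the bicyclic framework should add to that drive. With so large a drive, the transition state was expected to be early, with the new double bonds only beginning to form. The barrier was expected to be eased by the remaining azo unit, which should accept the developing double-bond character at C6 and C3. The forecaster judged C6-N8 to be the weaker of the two breaking bonds because of the methyl group at the quaternary bridgehead C6. That bond was expected to stretch somewhat further than N5-C3 at the transition state, and C3 should get no help from the neighbouring trifluoromethyl group.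

The calculation locates a saddle point for the step, with a single imaginary frequency of 521i cm-1. The two bonds to the departing bridge start from C6-N8 measuring 1.49 Å at the reactant end of the path and N5-C3 measuring 1.48 Å. On the side of the methyl-bearing bridgehead, the optimised structure has C6-N8 measuring 1.83 Å at the transition state. The forecast of 2.12 Å for C6-N8 is 0.29 Å longer than the calculated value. The opposite side of the bridge shows N5-C3 measuring 1.79 Å. The forecast of 2.04 Å for N5-C3 is 0.25 Å longer than the calculated value. Set side by side, N5-C3 at the transition state, 1.79 Å, is shorter than C6-N8, 1.83 Å.

Charges are IAO charges and bond orders are Wiberg bond orders in the IAO basis, at B3LYP-D3(BJ)/def2-SVP. How far have the bonds come at the saddle point? The bonds to the bridge carry C6-N8 with a bond order of 0.55 at the transition state and N5-C3 with a bond order of 0.59. The ring that stays has C6-N7 with a bond order of 1.26, C3-N2 with a bond order of 1.27 and N2-N7 with a bond order of 1.56. The departing pair of nitrogens shows N8-N5 with a bond order of 2.34. In terms of progress, C6-N8 has made 43% of its change in bond order, and N5-C3 has made 39% of its change in bond order. The two breaking bonds have made 41% of their change in bond order on average. The blind forecast that the transition state would be early does not hold: this is a central transition state. Over the whole path, along the path the bonds change in one stage, and along the path C6-N8 and N5-C3 change together.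

With the geometry settled, energy is the remaining question. Energies are given in free energy (low modes after Grimme, 1 M) at PBE0-D3(BJ)/def2-TZVP//B3LYP-D3(BJ)/def2-SVP in the gas phase, unless something else is named, and a barrier is counted from the reactant at its lowest located minimum. The step as a whole has a reaction energy in free energy (low modes after Grimme, 1 M) between the separate, relaxed molecules of the two sides at PBE0-D3(BJ)/def2-TZVP//B3LYP-D3(BJ)/def2-SVP in the gas phase that comes to -42.9 kcal/mol. Last comes the height of the barrier. With the saddle point and the minima on both sides kept as optimised at B3LYP-D3(BJ)/def2-SVP, the barrier in free energy (low modes after Grimme, 1 M) above the reactant at its lowest located minimum in the gas phase comes to 6.8 kcal/mol at B3LYP-D3(BJ)/def2-SVP, 8.1 kcal/mol at M06-2X/def2-TZVP, 9.5 kcal/mol at ωB97M-V/def2-TZVP, 9.7 kcal/mol at ωB97X-D/def2-TZVP and 9.0 kcal/mol at PBE0-D3(BJ)/def2-TZVP. The blind forecast of 18.0 kcal/mol for the barrier in free energy (low modes after Grimme, 1 M) above the reactant at its lowest located minimum at PBE0-D3(BJ)/def2-TZVP//B3LYP-D3(BJ)/def2-SVP in the gas phase lies 9.0 kcal/mol over the calculated value. For steps of this kind the more reliable ωB97M-V/def2-TZVP puts the reaction energy about 7 kcal/mol lower than PBE0-D3(BJ)/def2-TZVP does, which would make it about -50 kcal/mol in free energy for this step.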